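The reaction as drawn is `Clc1ccc([N:6]=[N+:7]=[N-:2])cc1.C[C:5]#[C:3]C(F)F>>C[c:5]1[n:6](-c2ccc(Cl)cc2)[n:7][n:2][c:3]1C(F)F`. Two bonds form in it, N6-C5 and N2-C3. N6 bears the 4-chlorophenyl group, C5 bears a methyl group, and C3 bears the difluoromethyl group. The second member is `C[N:6]=[N+:7]=[N-:2].C[C:5]#[C:3]C(F)F>>C[n:6]1[n:7][n:2][c:3](C(F)F)[c:5]1C`, where a methyl group stands on N6 and the alkyne `C[C:5]#[C:3]C(F)F` stays as it was. The one change sits directly on a reacting atom, the azide nitrogen that bonds to C5.

From the structures one would expect the aryl ring to conjugate with the azide and to withdraw electrons mildly through the chlorine. That conjugation should weaken the donation from the azide into the alkyne. The ring might also have to twist in the transition structure and give up part of its conjugation, and it should hinder the approach of N6 to C5. The forecaster reasoned that methyl azide would have a more nucleophilic terminus and would carry no such penalty. The forecaster concluded that the methyl member should have the lower barrier, and it guessed a size for the gap.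

The setting, unless another is named: electronic energy, ωB97M-V/def2-TZVP//B3LYP-D3(BJ)/def2-SVP, the gas phase, with a barrier measured from the complex of the two partners. On the direction of the effect, the blind forecast that the methyl member would have the lower barrier holds: the barrier in electronic energy above the complex of the two partners at ωB97M-V/def2-TZVP//B3LYP-D3(BJ)/def2-SVP in the gas phase for the methyl member, 23.9 kcal/mol, is lower than that for the 4-chlorophenyl member, 25.1 kcal/mol. The blind forecast of 2.0 kcal/mol for the gap by which the methyl member would lie below the other, both barriers taken in electronic energy above the complex of the two partners at ωB97M-V/def2-TZVP//B3LYP-D3(BJ)/def2-SVP in the gas phase, came out 0.8 kcal/mol too large, which counts as a hit. From one member to the other, the barrier in electronic energy above the complex of the two partners at ωB97M-V/def2-TZVP//B3LYP-D3(BJ)/def2-SVP in the gas phase of the 4-chlorophenyl member lies 1.2 kcal/mol above that of the methyl member.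

The group stands on N6. The bond to ask about next is N6-C5. In the optimised structures, N6-C5 at the transition state of the methyl member, 2.23 Å, is shorter than that bond at the transition state of the 4-chlorophenyl member, 2.28 Å. At the terminal nitrogen of the azide, N2-C3 at the transition state of the methyl member, 2.16 Å, is longer than that bond at the transition state of the 4-chlorophenyl member, 2.10 Å. Within the methyl member, N6-C5 at the transition state of the methyl member, 2.23 Å, is longer than N2-C3, 2.16 Å. Within the other member, N2-C3 at the transition state of the 4-chlorophenyl member, 2.10 Å, is shorter than N6-C5, 2.28 Å.

How far has each bond come? The bond orders are of Wiberg's kind, in the IAO basis, at B3LYP-D3(BJ)/def2-SVP. The mean share of their change in bond order that the two forming bonds have made at the transition state of the methyl member, 21%, and that at the transition state of the 4-chlorophenyl member, 21%, are about the same. At the transition state of the methyl member, N2-C3 and N6-C5 are about equally far along, and at the transition state of the 4-chlorophenyl member, N2-C3 and N6-C5 are about equally far along. The transition state is early in both members. As for how evenly the two bonds change, the synchronicity at the transition state of the methyl member, 0.96, is larger than that at the transition state of the 4-chlorophenyl member, 0.88.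

The step ends in `Cc1c(C(F)F)nnn1C` for the methyl member and in `Cc1c(C(F)F)nnn1-c1ccc(Cl)cc1` for the 4-chlorophenyl member. Between the two ends of the path, the reaction energy in electronic energy between the minima at the two ends of the path at ωB97M-V/def2-TZVP//B3LYP-D3(BJ)/def2-SVP in the gas phase for the methyl member, -73.9 kcal/mol, is lower than that for the 4-chlorophenyl member, -68.0 kcal/mol.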